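Start with what the drawing puts on the reacting atoms: `C[N:5](C)[C:6]CC(F)(F)F.C[SiH3:9]>>C[N:5](C)[C@H:6](CC(F)(F)F)[SiH2:9]C`. The step drawn here, read from left to right, is an insertion of a singlet carbene into the Si-H bond of a hydrosilane.

What stands on the left? The carbene `C[N:5](C)[C:6]CC(F)(F)F` and the methylsilane `C[SiH3:9]`, two separate molecules. Which group sits on the carbene carbon C6? A dimethylamino group, attached through N5. And what stands next to C6? A methylene carbon that bears a trifluoromethyl group. The three fluorine atoms are bonded to the carbon one removed from that methylene, and none of them is bonded to a reacting atom. In this drawing C6 has two bonds and carries no hydrogen. Now turn to the other reacting atom, Si9. It carries a methyl group, and H9 is one of its three hydrogens. Does either molecule carry a formal charge as drawn? No, neither does.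

What stands on the right? One molecule, `C[SiH2:9][C@@H:6](CC(F)(F)F)[N:5](C)C`, a tertiary amine with a silicon atom on C6. Which bonds are new there? C6-Si9 forms, and C6-H9 forms. Which bond is gone? Si9-H9 breaks. Does the product have a stereocentre? Yes: C6 now has four bonds, to four different groups, and the drawing gives it one defined configuration.

Each reaction energy is the difference between the separate, relaxed molecules of the two sides: what the product side has, less what the reactant side has; geometries, harmonic frequencies and energies are all computed at B3LYP-D3(BJ)/def2-SVP in the gas phase; the class is one in which two molecules become one; 298.15 K, every species an ideal gas at 1 atm. This step's reaction energy: -57.0 kcal/mol in electronic energy, -40.9 kcal/mol in free energy; the correction is +16.1 kcal/mol. Two molecules end as one, so free motion has turned into vibration: the entropy term alone comes to +12.3 kcal/mol; the remaining +3.8 kcal/mol of the correction comes from zero-point energy and thermal enthalpy. Whatever the class, over 22,021 computed steps in which two molecules become one, the largest with 28 non-hydrogen atoms, the middle one of the corrections is +18.1 kcal/mol; four in five stay between +16.1 kcal/mol and +19.7 kcal/mol; so a step of no known class is estimated by its electronic reaction energy plus 18.1 kcal/mol, with 2.0 kcal/mol as the margin. That count is mostly of cycloadditions, though, and a whole class of any kind can lie outside its margin, often at about 15 kcal/mol. The 39 steps counted for this class have their median correction at +16.8 kcal/mol, and four in five of the corrections lie between +15.1 kcal/mol and +18.3 kcal/mol; the step told here stands inside that range. Knowing the class sharpens the estimate: add 16.8 kcal/mol to the electronic reaction energy of a further step to reach the one in free energy, margin 1.7 kcal/mol, as far as that range reaches from the median; neither margin says how accurate a reaction energy is at this level: each measures the spread of the correction. On this step the coarser rule gives -38.9 kcal/mol against -40.9 kcal/mol computed: 2.0 kcal/mol apart, inside the coarser rule's margin of 2.0 kcal/mol. The class's rule on this step: -57.0 kcal/mol plus 16.8 kcal/mol gives -40.2 kcal/mol, 0.7 kcal/mol from the computed -40.9 kcal/mol, inside the class's margin of 1.7 kcal/mol; of the two the class's rule lands nearer.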